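`c1ccc([C:9]#[N+:1][S-:4])cc1.CO[C:3](C)=[CH2:5]`

Notes to self on a pair of ring closures. What stays the same in both: the partner `c1ccc([C:9]#[N+:1][S-:4])cc1`, with a phenyl ring on C9, C9 triply bonded to N1, and S4 on N1. As drawn, S4 carries the formal negative charge and N1 the positive one. Also the same: the alkene has a methylene end, C5, and a substituted end, C3, and C3 carries a methyl group. The methoxy reaction as drawn is `c1ccc([C:9]#[N+:1][S-:4])cc1.CO[C:3](C)=[CH2:5]>>CO[C@@:3]1(C)[S:4][N:1]=[C:9](c2ccccc2)[CH2:5]1`. Two bonds form, C9-C5 and S4-C3. C5-C3 drops to a single bond. C9-N1 is drawn triple on the left and double on the right. The product has a five-membered ring with sulfur and nitrogen side by side.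

The one change is the other group on C3. The methoxy member starts from `CO[C:3](C)=[CH2:5]`, the cyclopropyl member from `C[C:3](C1CC1)=[CH2:5]`. The group sits directly on an atom that takes on a new bond, S4-C3, and next to C5, where the other new bond forms.

What does the swap do to the barrier? What happens to the S4-C3 distance at the transition state, right at the changed carbon? And at C9-C5, one atom further off?

Convention for these notes: unless something else is named, an energy here is an electronic energy at ωB97M-V/def2-TZVP on geometries from B3LYP-D3(BJ)/def2-SVP in the gas phase and a barrier is counted from the separated molecules. In the calculation, going from the methoxy member to the cyclopropyl member lowers the barrier in electronic energy above the separated molecules at ωB97M-V/def2-TZVP//B3LYP-D3(BJ)/def2-SVP in the gas phase by 1.4 kcal/mol, from 11.9 kcal/mol to 10.5 kcal/mol.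

Now the transition states, bond by bond. Start with the bond on the changed carbon. S4-C3 at the transition state of the cyclopropyl member, 2.90 Å, is shorter than that bond at the transition state of the methoxy member, 3.04 Å. Next, the bond at the methylene end: the optimised structures have C9-C5 at 2.19 Å at the transition state of the methoxy member and C9-C5 at 2.22 Å at the transition state of the cyclopropyl member.

Definition to keep in mind for the progress of the bonds: the bond orders are of Wiberg's kind, in the IAO basis, at B3LYP-D3(BJ)/def2-SVP. Where on the path do these structures stand? Computed, the transition state is early in both members. And how evenly do the two new bonds share out their change? Across the pair, the two members are about the same in the share of its change in bond order that C9-C5 has made and the share of its change in bond order that S4-C3 has made, all at the transition state.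

Where does the step end, once the ring has closed? Here the reaction energy in electronic energy between the separate, relaxed molecules of the two sides at ωB97M-V/def2-TZVP//B3LYP-D3(BJ)/def2-SVP in the gas phase for the cyclopropyl member, -52.0 kcal/mol, is lower than that for the methoxy member, -48.3 kcal/mol.

One last check, on the method: the barrier in electronic energy above the separated molecules at B3LYP-D3(BJ)/def2-SVP in the gas phase for the methoxy member, 5.9 kcal/mol, and that for the cyclopropyl member, 5.1 kcal/mol, are about the same.

And the S4-C3 distance at the transition state, does it go with the barrier in this pair?

In this pair the lower barrier in electronic energy above the separated molecules at ωB97M-V/def2-TZVP//B3LYP-D3(BJ)/def2-SVP in the gas phase goes with the shorter S4-C3 distance at the transition state.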